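`n1c(sc2CCCc12)NC(c1c[c:2]([C@@H:7]2[N:6]([CH2:8][CH2:9][CH2:3][CH2:5]2)[C:4]([CH3:1])=O)sc1C)=O`

This molecule has a thiophene at its centre, joined by the single bond C2-C7 to a piperidine, and joined through an amide on its far side to a thiazole that shares an edge with a cyclopentane ring. The thiophene also carries a methyl group.

`n1c(sc2CCCc12)NC(c1c[c:2]([C@@H:7]2[N:6]([CH2:8][CH2:9][CH2:3][CH2:5]2)[C:4]([CH3:1])=O)sc1C)=O`

The piperidine nitrogen N6 carries the acetyl group, with C4 as its carbonyl carbon and C1 as its methyl, and C7, the ring carbon next to N6, carries the thiophene. The origin of both geometries and energies is the neural network potential OrbMol v2. The part to watch is the ring itself, the chain C8-C9-C3-C5-C7-N6, closed by the bond N6-C8, while the amide arm and the thiazole end stay out of this note. The step is a piperidine ring passing out of its chair.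

The forecaster began at N6, which carries the acetyl group and was taken to be nearly flat, its lone pair shared with the carbonyl. It judged that the partial double character of the bond N6-C4 set the behaviour of the whole ring. It placed the thienyl group axial on C7, clear of the acetyl group in the amide plane, read the start as a well-relaxed minimum, and reasoned that any motion turning that group towards an equatorial-like position would bring the strain back. It argued that the flat nitrogen gave the ring a widened corner, which made twisting cheaper than in a plain cyclohexane, though eclipsing along the carbon chain still had to be passed at the top. It therefore put the barrier slightly below the usual carbocyclic value. It also expected the twist-boat end to sit lower than in cyclohexane, with the amide tolerating the twist and the thienyl group staying pseudo-axial, though some crowding across the ring remained and the thienyl group might lose a little of its best rotation. It treated the remote amide and its side chain as spectators.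

The two minima are a chair and a twist-boat. The step ends short of the other chair, which was left out. In the chair, C2 on C7 is axial, and the path starts from this chair, which need not be the lower one. Keep an eye on the thiophene as well: a turn about C7-C2 comes with the motion. How far does the ring pucker along the way? In the chair the ring's puckering amplitude is 0.55 Å, at the transition state 0.58 Å, in the twist-boat 0.74 Å. And what does the nitrogen bearing the acetyl group do? The sum of the three bond angles at N6 is about 360° in the chair, 359° at the saddle point and about 360° in the twist-boat, and the tilt about C4-N6, counted from flat, is about 5° at the saddle point.

Gas-phase electronic energy is meant, counted from the first minimum. The path then passes a saddle point 8.3 kcal/mol above the start. The path began from one starting conformer. Counted from the start, the final form is 3.4 kcal/mol higher, and the twist-boat faces a barrier of 4.9 kcal/mol for the way back. The potential approximates ωB97M-V with def2-TZVPD. Now set the forecast beside these figures. On the barrier the forecaster named 9.5 kcal/mol, which is 1.2 kcal/mol too high. The guess of 3.8 kcal/mol for the end minus the start proved 0.4 kcal/mol too high.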